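`C[C:2]#[N+:1][S-:6].CC[C:5](C=O)=[CH2:7]>>CC[C@@:5]1(C=O)[C:2](C)=[N:1][S:6][CH2:7]1`

`[CH:2]#[N+:1][S-:6].CC[C:5](C=O)=[CH2:7]>>CC[C@@:5]1(C=O)[CH:2]=[N:1][S:6][CH2:7]1`

The two reactions shown share their class: either one, taken from left to right as drawn, is a 1,3-dipolar cycloaddition of a nitrile sulfide to an alkene.

The single change between the two reactions lies on C2: the methyl member carries a methyl group there, the hydrogen member a hydrogen atom. On the left-hand side of each reaction stand two molecules. One is the nitrile sulfide, a chain of C2, N1 and S6 with a triple bond C2-N1, a formal positive charge on N1 and a formal negative charge on S6. The other is an alkene whose double bond C5-C7 ends in a methylene group at C7, while C5 bears an ethyl group and an aldehyde group. On the right-hand side of each reaction stands one molecule, with a five-membered ring of one sulfur, one nitrogen and three carbon atoms and no formal charges. Two bonds are new there: C2-C5 forms and S6-C7 forms. No bond between two atoms is gone; C5-C7 drops to a single bond, and C2-N1 is drawn as a double bond. The varied group sits directly on C2, an atom whose bonds change: on the left-hand side at the end of the chain, on the right-hand side as a substituent of a ring atom.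

Gas phase and electronic energy are common to the four reaction energies; the structures of reactants and products were optimised once, at B3LYP-D3(BJ)/def2-SVP, and both levels use them; one definition serves both members: right-hand side less left-hand side, taken between the separate, relaxed molecules of the two sides; lower means more negative or less positive, and a lower member is named only where the two differ by more than 1.0 kcal/mol. The methyl member's reaction energy at B3LYP/def2-SVP amounts to -27.3 kcal/mol, the hydrogen member's to -32.4 kcal/mol: a difference of 5.1 kcal/mol, and the hydrogen member lies lower. At B3LYP-D3(BJ)/def2-SVP the reaction energy of the methyl member is -37.6 kcal/mol and that of the hydrogen member -40.4 kcal/mol: the hydrogen member is lower in reaction energy by 2.8 kcal/mol. The difference, the hydrogen member's reaction energy less the methyl member's, is itself a reaction energy: that of a formal exchange, the hydrogen member's reaction run forwards and the methyl member's run backwards. On going from B3LYP/def2-SVP to B3LYP-D3(BJ)/def2-SVP the reaction energy of the methyl member shifts by -10.3 kcal/mol, the one of the hydrogen member by -8.0 kcal/mol; the difference reads -5.1 kcal/mol at B3LYP/def2-SVP and -2.8 kcal/mol at B3LYP-D3(BJ)/def2-SVP and so changes by 2.3 kcal/mol. For 1,143 counted pairs from 638 reactions of the class, signs aside, the median is 10.1 kcal/mol for a reaction energy's shift and 0.8 kcal/mol for a difference's change, and 1.9 kcal/mol bounds the change in eight pairs out of ten; a lower member can be named at B3LYP/def2-SVP in 887 pairs: at B3LYP-D3(BJ)/def2-SVP the same member is lower in 799, the other in 6, and the call is too close in 82; this pair was itself counted for the class. For one more pair from the class, the difference at B3LYP/def2-SVP is kept as the estimate at B3LYP-D3(BJ)/def2-SVP, with 1.9 kcal/mol either way covering eight cases out of ten; of the 887 ranked pairs the ranking survives in 799; a difference changes by 0.8 kcal/mol in the median, a reaction energy on its own shifts by 10.1 kcal/mol: at least twice as much; what is measured is the change of level, not the error of either level. The rule, applied to this pair, misses by 2.3 kcal/mol, outside the 1.9 kcal/mol allowed; and the hydrogen member keeps the lower reaction energy from B3LYP/def2-SVP to B3LYP-D3(BJ)/def2-SVP.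

How often such an estimate holds was counted on some computed cases of the class; for further cases it may hold less often.

With the geometries unchanged, a better level, ωB97M-V/def2-TZVP, gives reaction energies of -45.1 kcal/mol for the methyl member and -47.9 kcal/mol for the hydrogen member.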